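I start from two bonds in `CS[C:3](=[S:8])[O:6][c:2]1ccc(C(=O)N(C)C)cc1>>CS[C:3]([S:8][c:2]1ccc(C(=O)N(C)C)cc1)=[O:6]`: C2-S8 forms and C2-O6 breaks. As drawn, from left to right, this step is a 1,3 shift of an aryl group from oxygen to sulfur in O-aryl thiono compounds. I read the rest off the drawing. C2 is the ring carbon that carries the oxygen. The dimethylamide group sits at the opposite ring position. C3 carries a methylthio group, and it stays bonded to both O6 and S8. O6-C3 rises to a double bond. C3-S8 drops to a single bond. So the aryl ring moves across three atoms, O6, C3 and S8, and C2 is the atom that changes partners. I commit to that reading and take the open points in turn.

How long are the two bonds at C2 on the way across? I begin at the reactant, which has C2-O6 at 1.39 Å at the reactant end of the path. The saddle point has lengths of 2.30 Å for C2-S8 and 1.86 Å for C2-O6 at the transition state. The step closes with C2-S8 at 1.78 Å at the product end of the path.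

Lengths give me geometry, and now I want a measure of progress. The charges are IAO charges and the bond orders are of Wiberg's kind, in the IAO basis, at B3LYP-D3(BJ)/def2-SVP. How far has each bond come? The saddle point has C2-S8 with a bond order of 0.53 at the transition state and C2-O6 with a bond order of 0.43. C2-S8 stands at 52% of its change in bond order, and C2-O6 stands at 55% of its change in bond order. Which of the two has come further? C2-O6 and C2-S8 are about equally far along at the transition state. The calculation puts a synchronicity of 0.97 at the transition state. Where between reactant and product does that structure lie? The transition state is central: the two forming and breaking bonds have made 53% of their change in bond order on average at the transition state. I also check the pair at C3, and the saddle point has O6-C3 with a bond order of 1.43 and C3-S8 with a bond order of 1.32.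

What moves in the saddle point's own motion? The structure has a single imaginary frequency of 565i cm-1. In that motion, C2-O6 makes up 73% of the stretching of the two forming and breaking bonds in the imaginary mode.

Where does the charge go between the two heteroatoms? I set -0.29 e on O6 at the reactant end of the path beside -0.37 e on O6 at the transition state. For sulfur I do the same, with -0.16 e on S8 at the reactant end of the path beside -0.04 e on S8 at the transition state.

Does anything else lie on the way? The path has a single stage.

Now the energy. How high is the climb? Energies are given in electronic energy at ωB97M-V/def2-TZVP//B3LYP-D3(BJ)/def2-SVP in the gas phase and a barrier is counted from the reactant at its lowest located minimum, unless something else is named. The calculation gives a 41.3 kcal/mol barrier in electronic energy above the reactant at its lowest located minimum at ωB97M-V/def2-TZVP//B3LYP-D3(BJ)/def2-SVP in the gas phase. Where does the step end? I close with a -14.4 kcal/mol reaction energy in electronic energy between the reactant and the product, each at its lowest located minimum at ωB97M-V/def2-TZVP//B3LYP-D3(BJ)/def2-SVP in the gas phase.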